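Student: This four-membered ring carries a difluoromethyl group: which bonds change when it opens, and how high is the barrier?

Tutor: Begin with what sits on the ring in `FC(F)[C@H:2]1[CH:7]=[CH:1][CH2:9]1>>FC(F)/[CH:2]=[CH:7]\[CH:1]=[CH2:9]`. On the left, C2 bears the difluoromethyl group and one hydrogen. Its neighbours in the ring are C7, one end of the double bond, and C9, a methylene carbon with two hydrogens. C7 and C1 each bear one hydrogen and share the ring's double bond, and C1 closes the ring to C9. So the four carbons C2, C7, C1 and C9 form a cyclobutene, and the difluoromethyl group is its one substituent. C2 is also a stereocentre as drawn.

Now read the right side atom by atom. The same four carbons stand in an open chain, in the order C2, C7, C1, C9, with the difluoromethyl group on C2 at one end and a methylene end at C9. C2 and C9 share no bond there, so C2-C9 breaks. That is the one bond lost, and no new bond appears between atoms that were apart on the left. The other changes lie along the chain: C2-C7 rises to a double bond, C1-C9 rises to a double bond, and C7-C1 drops to a single bond. Two electron pairs are enough to draw all of this with arrows around the four carbons. Every hydrogen stays on its carbon, and the difluoromethyl group stays on C2. C2 is no stereocentre on the right, and the C2-C7 double bond is drawn cis, with the difluoromethyl group and C1 on the same side.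

Each number in a solvent rests on single points at the gas-phase geometries, in electronic energy at B3LYP-D3(BJ)/def2-SVP, and is set against the gas phase; the barrier is counted from the minimum at the reactant end of the path; up to 0.5 kcal/mol counts as about the same. For this ring opening, the calculation finds a barrier of 35.8 kcal/mol in the gas phase. In acetonitrile the conductor-like model lowers the barrier by 0.3 kcal/mol and SMD raises it by 0.2 kcal/mol: both count as about the same as in the gas phase. In toluene the conductor-like model lowers the barrier by 0.1 kcal/mol and SMD raises it by 0.4 kcal/mol: both count as about the same as in the gas phase. Between the two solvents in the conductor-like model the barrier differs by 0.2 kcal/mol, which counts as about the same. The charges are IAO charges. The labelled atoms are C2, which bears the difluoromethyl group, C7 and C1 of the ring's double bond, and the methylene carbon C9; at them C2-C9 breaks, C2-C7 rises to a double bond, C1-C9 rises to a double bond, and C7-C1 drops to a single bond. At the transition state the labelled atoms bear about as much charge, signs aside, as at the reactant end of the path. In every 100 steps computed alike whose labelled atoms bear about as much charge, signs aside, at the transition state, acetonitrile in the conductor-like model lowers the barrier in 48, raises it in 17 and leaves it about the same in 35: this step belongs to the 35 with about the same barrier; in SMD acetonitrile leaves this step's barrier about the same.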